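Both reactions start from the same diene, `C1C[C:5](=[CH2:3])[C:4]1=[CH2:1]`, whose two methylene ends, C1 and C3, stand on the neighbouring ring carbons C4 and C5 of a four-membered ring. Its partner is an aldehyde: `C1CC([CH:7]=[O:8])C1` in the cyclobutyl member, `FC(F)[CH:7]=[O:8]` in the difluoromethyl member. Drawn in full, the cyclobutyl case runs `C1C[C:5](=[CH2:3])[C:4]1=[CH2:1].C1CC([CH:7]=[O:8])C1>>C1CC([C@@H:7]2[CH2:1][C:4]3=[C:5](CC3)[CH2:3][O:8]2)C1`. Two bonds form, C1-C7 and C3-O8. C4-C5 rises to a double bond, while C1-C4, C5-C3 and C7-O8 drop to single bonds. The group that varies stands directly on C7, the carbonyl carbon, an atom that gains a bond.

What might that group do to the barrier? The forecaster reasoned that the barrier would depend on the electrophilicity of the aldehyde. It thought the cyclobutyl group would feed electron density into the carbonyl and make the aldehyde a poorer partner. The forecaster argued that the two fluorine atoms would pull density away from the carbonyl and lower the energy of its empty orbital. The forecaster expected the lower barrier for the difluoromethyl aldehyde, and it guessed a size for the gap.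

Unless something else is named, barriers are counted from the separated molecules and given in electronic energy, in the gas phase, at ωB97M-V/def2-TZVP//B3LYP-D3(BJ)/def2-SVP. The blind forecast that the difluoromethyl member would have the lower barrier holds: the barrier in electronic energy above the separated molecules at ωB97M-V/def2-TZVP//B3LYP-D3(BJ)/def2-SVP in the gas phase for the difluoromethyl member, 18.9 kcal/mol, is lower than that for the cyclobutyl member, 26.1 kcal/mol. As for the size, the blind forecast of 4.0 kcal/mol for the gap by which the difluoromethyl member would lie below the other, both barriers taken in electronic energy above the separated molecules at ωB97M-V/def2-TZVP//B3LYP-D3(BJ)/def2-SVP in the gas phase, came out 3.2 kcal/mol too small.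

How far apart do the two members stand? Counted directly, the barrier in electronic energy above the separated molecules at ωB97M-V/def2-TZVP//B3LYP-D3(BJ)/def2-SVP in the gas phase of the cyclobutyl member lies 7.2 kcal/mol above that of the difluoromethyl member. Beside this stands a second pair of barriers: the barrier in electronic energy above the separated molecules at B3LYP-D3(BJ)/def2-SVP in the gas phase for the difluoromethyl member, 12.1 kcal/mol, is lower than that for the cyclobutyl member, 20.9 kcal/mol.

What do the saddle points look like? In each member the reacting atoms form a ring of six atoms at the transition state, in an exo arrangement. The bond orders are of Wiberg's kind, in the IAO basis, at B3LYP-D3(BJ)/def2-SVP. The group stands on C7. The bond to ask about next is C1-C7. The cyclobutyl saddle point shows 2.05 Å for C1-C7 and 1.98 Å for C3-O8 at the transition state of the cyclobutyl member, and the difluoromethyl one shows 2.04 Å for C1-C7 and 2.06 Å for C3-O8 at the transition state of the difluoromethyl member. The two members are about the same in the C1-C7 distance, the share of its change in bond order that C1-C7 has made and the share of its change in bond order that C3-O8 has made, all at the transition state. Along the path, the transition state is central in both members.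

Where does the step end? The reaction energy in electronic energy between the separate, relaxed molecules of the two sides at ωB97M-V/def2-TZVP//B3LYP-D3(BJ)/def2-SVP in the gas phase for the cyclobutyl member, -24.1 kcal/mol, is higher than that for the difluoromethyl member, -30.3 kcal/mol.

The other forming bond is C3-O8. C3-O8 at the transition state of the cyclobutyl member, 1.98 Å, is shorter than that bond at the transition state of the difluoromethyl member, 2.06 Å.

Does the C3-O8 distance at the transition state go along with the barrier here?

In this pair the lower barrier in electronic energy above the separated molecules at ωB97M-V/def2-TZVP//B3LYP-D3(BJ)/def2-SVP in the gas phase goes with the longer C3-O8 distance at the transition state.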